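In `C[S@:6](=[O:9])[CH2:5][CH2:8]c1ccccn1>>C[S:6][OH:9].c1ccc([CH:8]=[CH2:5])nc1`, H8-O9 has to form, while H8-C8 and C5-S6 have to break. As drawn, from left to right, this step is a sulfoxide syn elimination. The reactant `C[S@:6](=[O:9])[CH2:5][CH2:8]c1ccccn1` is a chiral sulfoxide: S6 carries a methyl group, O9 through a drawn double bond, and the methylene carbon C5, and the drawing fixes the configuration at sulfur. C5 is joined to C8, another methylene carbon, and C8 is bonded to a pyridine ring at the ring carbon next to the nitrogen. H8 is one of the two hydrogens on C8, and it passes from C8 to O9. One product, `C[S:6][OH:9]`, is methanesulfenic acid, with O9 now a hydroxyl oxygen drawn single-bonded to S6. The other, `[CH2:5]=[CH:8]c1ccccn1`, is a vinylpyridine: C8-C5 rises to a double bond, with C5 as the methylene end of the vinyl group and C8 as its ring-bound carbon, carrying one hydrogen. All three species are neutral as drawn, with no formal charge on any atom. A solvent model enters by single points alone, on the geometries optimised in the gas phase; as its zero a barrier has the reactant at its lowest located minimum; all barriers rest on electronic energies from B3LYP-D3(BJ)/def2-SVP. From a conductor-like polarizable continuum model of acetonitrile to the SMD (solvation model based on density) continuum model of acetonitrile this step's barrier goes from 23.6 kcal/mol to 22.7 kcal/mol; that makes a shift of -0.9 kcal/mol. With 96 steps of this class counted, eight of ten shifts lie from -1.0 kcal/mol to -0.4 kcal/mol, around a median of -0.8 kcal/mol; this step is one of the counted; it lies within that span. With a further step of the class in view, the barrier in the conductor-like model of acetonitrile less 0.8 kcal/mol serves as the estimate of the one in the SMD model of acetonitrile, the margin being 0.4 kcal/mol (so far does the span reach from its median); no error of a continuum model is in that margin, only the spread of the shift. Taking this step as the case, 23.6 kcal/mol less 0.8 kcal/mol is 22.8 kcal/mol, and the calculation in the SMD model of acetonitrile has 22.7 kcal/mol, a distance of 0.1 kcal/mol, inside the margin; had nothing been taken off, 0.9 kcal/mol would lie between the two. Oxidised sulfur needs a larger basis than def2-SVP. On the same geometries the more reliable ωB97M-V/def2-TZVP puts this step's gas-phase barrier 10.7 kcal/mol higher than B3LYP-D3(BJ)/def2-SVP does.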